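What could the forecaster see, and what not? It saw the structures of both sides, the bonds that change, the level and the medium. It saw no number of the calculation: no energy, no length and no bond order.

What is drawn? The step reads `C/[CH:6]=[CH:3]/[CH:4]=[CH2:9].O=C[C:1](F)=[CH2:7]>>C[C@H:6]1[CH:3]=[CH:4][CH2:9][CH2:7][C@@:1]1(F)C=O`.

The step drawn here, read from left to right, is a Diels-Alder reaction.

Partner A is `[CH2:9]=[CH:4]/[CH:3]=[CH:6]/C`, which bears C3, C4, C6 and C9, and partner B is `[CH2:7]=[C:1](F)C=O`, which bears C1 and C7. C9 and C7 are methylene ends, C6 bears a methyl group, and C1 bears fluorine and a formyl group. Two bonds form, C9-C7 and C6-C1, and they close a six-membered ring in the product.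

What would somebody expect from these structures alone? The forecaster reasoned that the aldehyde group and the fluorine would pull electrons out of the C7-C1 double bond, and that the methyl group on C6 would push electrons into partner A. It concluded that this pairing would ease the barrier. The forecaster argued that the methyl group would push the largest frontier density toward C9, and that the aldehyde group would make C7 the most electron-poor carbon of partner B. It expected C9-C7 to be short at the transition state, and it expected C6-C1 to be long between the two substituted carbons. The forecaster expected an early transition state because it thought the reaction quite exothermic and the new bonds only partly made. The forecaster guessed a figure for the barrier and a figure for each of the two forming bonds.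

Is there a saddle point to compare with? The calculation locates one with a single imaginary frequency of 455i cm-1.

How long are the two forming bonds there? The optimised structure has C9-C7 measuring 2.03 Å at the transition state. The forecast of 2.10 Å for C9-C7 came out 0.07 Å too long, which counts as a hit. Between the two substituted carbons the structure has C6-C1 measuring 2.60 Å. The forecast of 2.45 Å for C6-C1 came out 0.15 Å too short, which counts as a hit. The product has C9-C7 measuring 1.54 Å at the product end of the path and C6-C1 measuring 1.56 Å.

Lengths alone leave open how much of each bond exists, and here by bond order is meant the Wiberg bond order in the IAO basis, by charge the IAO charge, at B3LYP-D3(BJ)/def2-SVP. In the drawn product C4-C3 has risen to a double bond, while C9-C4, C3-C6 and C7-C1 have dropped to single bonds. How far has all this come at the saddle point? For the new bonds the calculation has C9-C7 with a bond order of 0.49 at the transition state and C6-C1 with a bond order of 0.18. Along the carbon chain of partner A it has C4-C3 with a bond order of 1.35, C9-C4 with a bond order of 1.43 and C3-C6 with a bond order of 1.56. Partner B keeps C7-C1 with a bond order of 1.40. C9-C7 has made 48% of its change in bond order, and C6-C1 has made 18% of its change in bond order. On average the two forming bonds stand at 33% of their change in bond order. The blind forecast that the transition state would be early holds: this is an early transition state.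

What does it cost to bring the two molecules into this shape? Energies enter here, and unless the sentence names something else, read every energy as electronic energy at ωB97M-V/def2-TZVP on geometries from B3LYP-D3(BJ)/def2-SVP in the gas phase and every barrier as measured from the separated molecules. The electronic distortion energy of partner A at B3LYP-D3(BJ)/def2-SVP in the gas phase, 17.2 kcal/mol, is larger than that of partner B, 9.9 kcal/mol. Between the two partners the calculation has an electronic interaction energy of -18.7 kcal/mol between the two distorted partners at the transition state at B3LYP-D3(BJ)/def2-SVP in the gas phase.

Where does the drawn step end up? The calculation has a reaction energy that comes to -46.2 kcal/mol between the separate, relaxed molecules of the two sides, in electronic energy at ωB97M-V/def2-TZVP//B3LYP-D3(BJ)/def2-SVP in the gas phase.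

How high is the barrier itself? On the geometries optimised at B3LYP-D3(BJ)/def2-SVP, the saddle point's and those of the minima on both sides, the barrier in electronic energy above the separated molecules in the gas phase comes to 8.5 kcal/mol at B3LYP-D3(BJ)/def2-SVP, 13.1 kcal/mol at M06-2X/6-311+G(d,p), 11.6 kcal/mol at M06-2X/6-31G(d), 14.8 kcal/mol at ωB97X-D/6-311+G(d,p) and 16.5 kcal/mol at ωB97M-V/def2-TZVP. The blind forecast of 19.0 kcal/mol for the barrier in electronic energy above the separated molecules at ωB97M-V/def2-TZVP//B3LYP-D3(BJ)/def2-SVP in the gas phase came out 2.5 kcal/mol too high.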